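What could the forecaster see, and what not? It saw the drawn structures, the bonds that change, and the question put to it; it saw no number. The reaction is `NC([N:1]=[O:3])[CH2:9][CH2:4][NH2:8]>>NC1[N:1]([OH:3])[CH2:9]1.[NH:8]=[CH2:4]`. The reactant `[NH2:8][CH2:4][CH2:9]C(N)[N:1]=[O:3]` is an open chain. Its nitroso group, N1 and O3, sits on a carbon that also bears an amino group, and that carbon is bonded to the methylene C9. C9 is bonded to the methylene C4, and C4 bears the amine nitrogen N8 with the hydrogen H8. On the product side stand two molecules, `NC1[CH2:9][N:1]1[OH:3]` and `[CH2:4]=[NH:8]`. In the product ring, three atoms as drawn, C9 is bonded to N1, and O3 bears the former H8. Reading the two sides against each other, C9-N1 forms, O3-H8 forms, C9-C4 breaks and N8-H8 breaks. C4-N8 rises to a double bond, and N1-O3 drops to a single bond.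

What did the forecaster make of this? The forecaster pictured O3, N1, C9, C4, N8 and H8 as a ring of six reorganising atoms. The forecaster reasoned that O3 should take up a hydrogen readily enough and that N1 should be open to attack by C9. It thought that the amine would be a weak giver of its hydrogen. The forecaster judged that C9-C4 is an ordinary single bond between saturated carbons and that breaking it should cost a great deal. It reasoned that closing a small ring would give back little in return. The forecaster expected a high barrier from this. For the geometry it expected C9-N1 to be stretched beyond its final length, and it expected H8 to be roughly shared between N8 and O3. The forecaster judged the transition state to be central.

What has to be known before any number can be weighed? Whose numbers they are, and of what kind.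

The RGD1 data set gives the saddle point and the energies: electronic energies at B3LYP-D3/TZVP in the gas phase, each side as the set optimised it, each molecule on its own. Ours, on the set's geometries, are the bond orders (Wiberg, IAO basis) and the IAO charges, at B3LYP-D3(BJ)/def2-SVP. The set assigned the saddle point to this reaction with a trained classifier, and it reports no path followed from it at a DFT level.

Which question comes next? The geometry of the ring of six reacting atoms, bond by bond. How close has C9 come to N1? The optimised saddle point has C9-N1 at 1.90 Å at the transition state. The forecast of 1.85 Å for C9-N1 was 0.05 Å too short, which counts as a hit. Where does the hydrogen sit between its two partners? On the oxygen side the structure shows O3-H8 at 1.39 Å. For this contact, the forecast of 1.25 Å for O3-H8 was 0.14 Å too short, which counts as a hit. On the nitrogen side there is N8-H8 at 1.13 Å, and the carbon-carbon separation appears as C9-C4 at 2.52 Å.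

Lengths alone do not say what share of its change a bond has made. What do the bond orders add? For the two bonds to hydrogen: O3-H8 has made 31% of its change in bond order, and N8-H8 has made 33% of its change in bond order. N8-H8 and O3-H8 are about equally far along at the transition state. For the two bonds at C9: C9-N1 has made 58% of its change in bond order at the transition state, and C9-C4 has made 75% of its change in bond order. Set against the hydrogen transfer, C9-N1 is further along than O3-H8 at the transition state, and at the transition state, C9-C4 is further along than N8-H8. How evenly do the four changes run? The analysis yields a synchronicity of 0.76 at the transition state. And where does the whole stand? The four forming and breaking bonds have made 49% of their change in bond order on average at the transition state. As to the look of the saddle point, the blind forecast that the transition state would be central holds: the transition state is central.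

What about the two bonds that only change their order? The same analysis gives a C4-N8 bond order of 1.59 at the transition state and an N1-O3 bond order of 1.32.

Only the energies remain. How do the two sides compare? The data set's energies give a 33.7 kcal/mol reaction energy. What does the back reaction cost? It faces a reverse barrier of 24.1 kcal/mol above the separate products. And how high is the climb in the forward direction? The saddle point stands at a barrier of 57.8 kcal/mol above the reactant. On that height, the blind forecast of 52.0 kcal/mol for the barrier was 5.8 kcal/mol too low.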